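Question: how does the six-membered ring `O=C1NCCCN1` expel dihydrogen from one carbon, where on the path does the transition state lie, and how high is the barrier?

The labelled reaction is `O=C1NCC[CH2:4][NH:5]1>>[H][H].O=C1NCC[C-:4]=[NH+:5]1`. The reactant is a ring of six atoms. A carbonyl carbon in it carries two nitrogen atoms, each with one hydrogen, and a chain of three methylene groups joins the two nitrogens. C4 is the methylene carbon bonded to N5. On its other side stands the middle methylene group of the chain. N5 in turn is bonded to the carbonyl carbon. H4a and H4b both sit on C4. In this step C4-H4a breaks, C4-H4b breaks and H4a-H4b forms, so both hydrogens leave from the same carbon as `[H][H]`. The reacting atoms C4, H4a and H4b form a ring of three atoms at the transition state. The ring that remains, `O=C1NCC[C-:4]=[NH+:5]1`, is drawn with a negative formal charge on C4, a positive one on N5 and a double bond between them.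

What would one expect from the structures alone? The forecaster reasoned that two bonds from carbon to hydrogen are traded for one bond between the hydrogens and some donation from the N5 lone pair, so that the reaction should run strongly against the energy. On that ground it expected a transition state lying toward the product side. The forecaster thought that the tight arrangement of three centres would be costly and that the barrier should be very high. The forecaster pictured an uneven departure, in which H4b would loosen from C4 and the bond between the two hydrogens would close afterwards. It expected no intermediate, so that the path should pass over a single saddle.

Now the path itself, from the reactant end. Two conventions apply: charges are IAO charges and bond orders are Wiberg bond orders in the IAO basis, and energies are given in electronic energy at B3LYP-D3(BJ)/def2-SVP in the gas phase, unless something else is named, and a barrier is counted from the minimum at the reactant end of the path. Near the start of the stretch, look at how the two hydrogens stand relative to C4 and to each other: at 5% of the stretch of the path in which the bonds change the electronic energy at B3LYP-D3(BJ)/def2-SVP in the gas phase is 51.6 kcal/mol above the minimum at the reactant end of the path, with H4a-H4b at 1.47 Å (bond order 0.02), C4-H4a at 1.52 Å (0.80), C4-H4b at 1.09 Å (0.92). Next, look for the top of the path: the transition state comes at 42% of the stretch of the path in which the bonds change. On its position, the blind forecast that the transition state would be late does not hold: judged by how far the bond changes have come, the transition state is central. The height of that point is what the calculation gives as an 81.6 kcal/mol barrier in electronic energy above the minimum at the reactant end of the path at B3LYP-D3(BJ)/def2-SVP in the gas phase. Beside it, on the same geometry, stands an 86.9 kcal/mol barrier in electronic energy above the minimum at the reactant end of the path at ωB97M-V/def2-TZVP//B3LYP-D3(BJ)/def2-SVP in the gas phase. Regarding the height, the blind forecast of 88.0 kcal/mol for the barrier in electronic energy above the minimum at the reactant end of the path at B3LYP-D3(BJ)/def2-SVP in the gas phase came out 6.4 kcal/mol too high.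

How do the three bonds compare along the way? At the transition state, C4-H4b and H4a-H4b are about equally far along. On the sequence, the blind forecast that C4-H4b would change before H4a-H4b along the path stays open: the calculation does not settle it. On the form of the path, the forecast that the path would run in one stage holds: the path has a single stage.

What remains is the product end, where the thing to look at is the separation of the hydrogen pair from C4 and the energy that is left: at 97% of the stretch of the path in which the bonds change the electronic energy at B3LYP-D3(BJ)/def2-SVP in the gas phase is 71.5 kcal/mol above the minimum at the reactant end of the path, with H4a-H4b at 0.78 Å (bond order 0.91), C4-H4a at 2.64 Å (0.06), C4-H4b at 1.98 Å (0.08).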